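What exactly is "the barrier" of this step, `Clc1ccccc1[N:5]=[C:4]=[N:2]c1ccccc1Cl.[O:1]=[CH:3][OH:8]>>Clc1ccccc1[NH:5]/[C:4](=[N:2]/c1ccccc1Cl)[O:1][CH:3]=[O:8]`, when one saddle point can be quoted as several different numbers?

Two bonds have to be made, N5-H8 and C4-O1, and one has to be broken, O8-H8. Read the drawn structures from left to right: H8 leaves O8 for N5, and O1 attaches to C4. N5-C4 drops to a single bond, O1-C3 drops to a single bond, and C3-O8 rises to a double bond. As drawn, from left to right, this step is an addition of a carboxylic acid to a carbodiimide over a ring of six, giving the O-acylisourea.

Your question now splits in two. How high does the saddle point stand above the two molecules? And how does that height read when we change the kind of energy, or the level of theory that evaluates it?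

We need a convention for the height: unless something else is named, barriers are counted from the separated molecules and given in electronic energy, in the gas phase, at ωB97M-V/def2-TZVP//B3LYP-D3(BJ)/def2-SVP. With that in hand, the saddle point of this step has a barrier of 10.9 kcal/mol above the separated molecules, in electronic energy at ωB97M-V/def2-TZVP//B3LYP-D3(BJ)/def2-SVP in the gas phase.

Now go from one kind of energy to the next, beginning from that bare electronic energy. Zero-point energy is the next kind, and with it the step shows a barrier of 9.6 kcal/mol above the separated molecules, in electronic energy with zero-point energy at ωB97M-V/def2-TZVP//B3LYP-D3(BJ)/def2-SVP in the gas phase. The same move can be read at the level of the geometries too: at B3LYP-D3(BJ)/def2-SVP in the gas phase, electronic energy with zero-point energy in place of electronic energy lowers the barrier, counted from the separated molecules, by 1.3 kcal/mol.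

The enthalpy of activation is the difference in enthalpy between the saddle point and the separated molecules, with zero-point energy, thermal energy and the pressure-volume term placed on top of the electronic energy. For this step the calculation finds a barrier of 9.2 kcal/mol above the separated molecules, in enthalpy at ωB97M-V/def2-TZVP//B3LYP-D3(BJ)/def2-SVP in the gas phase. At B3LYP-D3(BJ)/def2-SVP in the gas phase, enthalpy in place of electronic energy lowers the barrier, counted from the separated molecules, by 1.7 kcal/mol.

Free energy comes next, and here the step has a barrier of 20.3 kcal/mol above the separated molecules, in free energy (harmonic, 1 atm) at ωB97M-V/def2-TZVP//B3LYP-D3(BJ)/def2-SVP in the gas phase. At B3LYP-D3(BJ)/def2-SVP in the gas phase, free energy (harmonic, 1 atm) in place of electronic energy raises the barrier, counted from the separated molecules, by 9.4 kcal/mol. The treatment of the low modes is a further choice, which brings a barrier of 21.3 kcal/mol above the separated molecules, in free energy (low modes after Grimme, 1 atm) at ωB97M-V/def2-TZVP//B3LYP-D3(BJ)/def2-SVP in the gas phase. At B3LYP-D3(BJ)/def2-SVP in the gas phase, free energy (low modes after Grimme, 1 atm) in place of electronic energy raises the barrier, counted from the separated molecules, by 10.4 kcal/mol. The standard state is the last choice, and changing it brings a barrier of 18.4 kcal/mol above the separated molecules, in free energy (harmonic, 1 M) at ωB97M-V/def2-TZVP//B3LYP-D3(BJ)/def2-SVP in the gas phase. With both choices made, the step has a barrier of 19.4 kcal/mol above the separated molecules, in free energy (low modes after Grimme, 1 M) at ωB97M-V/def2-TZVP//B3LYP-D3(BJ)/def2-SVP in the gas phase.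

Now hold the geometries fixed and change the method that evaluates the energy. The barrier in electronic energy above the separated molecules in the gas phase, always with the saddle point and the minima on both sides as optimised at B3LYP-D3(BJ)/def2-SVP, comes to 4.3 kcal/mol at B3LYP-D3(BJ)/def2-SVP, 5.3 kcal/mol at B3LYP-D3(BJ)/6-31G(d), 3.1 kcal/mol at PBE0-D3(BJ)/def2-SVP, 8.4 kcal/mol at PBE0-D3(BJ)/def2-TZVP and 10.9 kcal/mol at ωB97M-V/def2-TZVP. Each of the other levels can also be set against the level of the geometries. Taking them in turn, from B3LYP-D3(BJ)/def2-SVP to B3LYP-D3(BJ)/6-31G(d)//B3LYP-D3(BJ)/def2-SVP the barrier, counted from the separated molecules, moves by 1.0 kcal/mol: the two values count as about the same; both barriers are in electronic energy in the gas phase. From B3LYP-D3(BJ)/def2-SVP to PBE0-D3(BJ)/def2-SVP//B3LYP-D3(BJ)/def2-SVP the barrier, counted from the separated molecules, falls by 1.2 kcal/mol; both barriers are in electronic energy in the gas phase. From B3LYP-D3(BJ)/def2-SVP to PBE0-D3(BJ)/def2-TZVP//B3LYP-D3(BJ)/def2-SVP the barrier, counted from the separated molecules, rises by 4.1 kcal/mol; both barriers are in electronic energy in the gas phase.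

Where does the step lead? The path shows a reaction energy of -7.3 kcal/mol between the minima at the two ends of the path, in electronic energy at B3LYP-D3(BJ)/def2-SVP in the gas phase. The step closes with a reaction energy of -9.0 kcal/mol between the minima at the two ends of the path, in electronic energy at ωB97M-V/def2-TZVP//B3LYP-D3(BJ)/def2-SVP in the gas phase.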